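In the reaction `[CH:5]#[N+:9][O-:1].CC(=O)O[C:4]1=[CH:2]CCC1>>CC(=O)O[C@@:4]12CCC[C@@H:2]1[CH:5]=[N:9][O:1]2`, the acetate group sits through its single-bonded oxygen on C4, one end of the ring double bond, and C2, the other end, carries a hydrogen. Each of these two carbons also has a methylene neighbour, and three methylene groups in a row complete the five-membered carbocycle. The partner `[CH:5]#[N+:9][O-:1]` is a nitrile oxide, a chain of three heavy atoms: C5 carries one hydrogen and is triply bonded to N9, N9 bears the formal positive charge, and O1 at the other end bears the formal negative charge. The two ends of this chain, C5 and O1, are the atoms that bond to the two ends of the ring double bond. C5-C2 forms and O1-C4 forms, so C4 ends up with two oxygen atoms, O1 and the acetate oxygen, and C2 keeps its hydrogen and acquires C5 as a neighbour. The orientation as drawn places O1 on the acetate-bearing carbon and C5 on the ring carbon that carries the hydrogen. C5-N9 drops to a double bond and C2-C4 drops to a single bond. Both formal charges are gone in the product `CC(=O)O[C@@:4]12CCC[C@@H:2]1[CH:5]=[N:9][O:1]2`, where O1 is bonded to N9 and C4. A new five-membered ring holds O1, N9, C5, C2 and C4, and it shares C2 and C4 with the carbocycle, which gives a fused bicyclic skeleton. The acetate group is unchanged, and C4 and C2 are stereocentres in the product as drawn. Both new bonds form in this one step, and at the saddle point the reacting atoms form a ring of five atoms.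

Energies are electronic, at B3LYP-D3(BJ)/def2-SVP; the barrier is counted from the complex of the two partners; each number in a solvent rests on single points at the gas-phase geometries and is set against the gas phase; 0.5 kcal/mol or less counts as about the same. The calculation gives this step a barrier of 14.4 kcal/mol in the gas phase. Acetonitrile leaves the barrier unchanged to the tenth of a kcal/mol in the conductor-like model and leaves it unchanged to the tenth of a kcal/mol in SMD: both count as about the same as in the gas phase. Toluene leaves the barrier unchanged to the tenth of a kcal/mol in the conductor-like model and raises it by 0.3 kcal/mol in SMD: both count as about the same as in the gas phase. Acetonitrile and toluene leave the barrier about where the other does, 0.0 kcal/mol apart, both in the conductor-like model. The charges are IAO charges. The labelled atoms are C5, N9 and O1 of the three-atom chain and C2 and C4 of the ring double bond, and at them C5-C2 and O1-C4 form, C5-N9 drops to a double bond and C2-C4 drops to a single bond. The labelled atoms bear 0.17 e less charge, whatever its sign, at the transition state than at the reactant end of the path. Take 100 steps computed alike whose labelled atoms bear over 0.10 e less charge, signs aside, at the transition state: acetonitrile in the conductor-like model lowers the barrier in 31 of them, leaves it about the same in 36 and raises it in 33; this step is among the 36 with about the same barrier; in SMD acetonitrile leaves this step's barrier about the same.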